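`O=c1o[cH:1][cH:6][cH:7][cH:9]1.C/[CH:4]=[CH:3]/C>>C[C@@H:4]1[C@H:9]2C(=O)O[C@H:1]([CH:6]=[CH:7]2)[C@H:3]1C`

`O=c1o[cH:1][cH:6][cH:7][cH:9]1.CS(=O)(=O)/[CH:4]=[CH:3]/C>>CS(=O)(=O)[C@H:4]1[C@@H:9]2C(=O)O[C@@H:1]([CH:6]=[CH:7]2)[C@@H:3]1C`

One class holds both reactions shown: taken from left to right as drawn, either one is a Diels-Alder reaction of a 2-pyrone with an alkene.

One group separates the two structures: the methyl group on C4 of the methyl member is, in the methylsulfonyl member, a methylsulfonyl group bonded to C4 through sulfur. The left-hand side of each reaction holds two separate molecules, the pyrone and an alkene. In the pyrone, C1 is the ring carbon bonded to the ring oxygen, C9 is the ring carbon bonded to the carbonyl carbon, and C6 and C7 link C1 to C9. The alkene has its double bond between C4 and C3. The right-hand side of each reaction holds one bicyclic lactone. It has two bonds that the left-hand side lacks, C9-C4 and C1-C3. No pair of atoms bonded on the left-hand side is left unbonded on the right-hand side: C4-C3, C9-C7 and C6-C1 each drops to a single bond, and C7-C6 rises to a double bond. The changed group sits directly on C4, an atom whose bonds change: on the left-hand side C4 is a carbon of the alkene double bond, and on the right-hand side it is a ring carbon that holds the new C9-C4 bond.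

A reaction energy is, for both members, the difference between the separate, relaxed molecules of the two sides, left-hand side subtracted from right-hand side; the reaction energies compared come from the single level B3LYP-D3(BJ)/def2-SVP, for the gas phase; the structures of reactants and products were optimised once, at B3LYP-D3(BJ)/def2-SVP, and their harmonic frequencies come from that level too; lower means more negative or less positive, and a lower member is named only where the two differ by more than 1.0 kcal/mol; a molecule's zero-point-corrected energy takes in, beside the electronic energy, the energy that its harmonic vibrations keep at absolute zero. The methyl member has a reaction energy of -25.1 kcal/mol in electronic energy, the methylsulfonyl member one of -29.1 kcal/mol, so that the methylsulfonyl member lies 4.0 kcal/mol lower. In the zero-point-corrected energy, -20.0 kcal/mol is computed as the reaction energy of the methyl member, -24.4 kcal/mol as that of the methylsulfonyl member; the difference comes to 4.4 kcal/mol, and the lower value belongs to the methylsulfonyl member. The difference, the methylsulfonyl member's reaction energy less the methyl member's, is what a formal exchange would cost or give: the methylsulfonyl member's reaction forwards together with the methyl member's backwards. The step from electronic energy to the zero-point-corrected energy changes the reaction energy of the methyl member by +5.1 kcal/mol and that of the methylsulfonyl member by +4.7 kcal/mol; with its sign, the difference is -4.0 kcal/mol before and -4.4 kcal/mol after the change, 0.4 kcal/mol apart. For 178 pairs from 125 reactions of the class, one reaction energy shifts by 4.7 kcal/mol and a pair's difference by 0.1 kcal/mol (median sizes); in eight pairs out of ten the difference changes by 0.3 kcal/mol at most; of 124 pairs with a lower member in electronic energy, that member is still the lower in the zero-point-corrected energy in 115, the other one in none, and the call is too close in 9; this pair is part of that count. In the case of one more pair from this class, take the difference in the zero-point-corrected energy to be its value in electronic energy: within 0.3 kcal/mol of that value eight times out of ten; in 115 of the 124 ranked pairs the lower member stays the same; one reaction energy alone shifts by 4.7 kcal/mol in the median, at least double the 0.1 kcal/mol of a difference; whether the harmonic treatment is right in itself, these counts do not say. Held against that rule, this pair's difference changes by 0.4 kcal/mol, outside the rule's 0.3 kcal/mol; and the methylsulfonyl member keeps the lower reaction energy from electronic energy to the zero-point-corrected energy.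

How often such an estimate holds was counted on some computed cases of the class; for further cases it may hold less often.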